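`N#CC[C:7]1=[CH:5][CH2:6][C:4]1=O`

Start with the groups as drawn: C4 carries the carbonyl oxygen, C7 carries the cyanomethyl group, and C5 and C6 carry nothing but hydrogens. Here is the step you are looking at: `N#CC[C:7]1=[CH:5][CH2:6][C:4]1=O>>N#CC[C:7]([CH:5]=[CH2:6])=[C:4]=O`. The reactant holds a four-membered ring.

As drawn, from left to right, this step is an electrocyclic ring opening of a cyclobutenone to a vinylketene.

What changes? C4-C6 breaks, C7-C5 drops to a single bond, C5-C6 rises to a double bond, and C4-C7 rises to a double bond. C4 ends as the central carbon of a ketene.

What would you guess with nothing but these drawings in front of you? The forecaster reasoned that a small doubly unsaturated ring should gain from opening. The forecaster argued that a ketene is a high-energy group and that the open form gives up a strong ring bond. It expected the closed ring to be slightly preferred and the step to run uphill. The forecaster judged the cyano group insulated by its methylene and without a direct role. The forecaster expected conjugation with the carbonyl group to keep the barrier below that of a simple cyclobutene.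

Now you need numbers. From here on, energies are given in electronic energy at ωB97M-V/def2-TZVP//B3LYP-D3(BJ)/def2-SVP in the gas phase, unless something else is named, and a barrier is counted from the reactant at its lowest located minimum. How high is the pass? The ring opening has a barrier in electronic energy above the reactant at its lowest located minimum at ωB97M-V/def2-TZVP//B3LYP-D3(BJ)/def2-SVP in the gas phase that comes to 30.8 kcal/mol. As for that climb, the blind forecast of 29.0 kcal/mol for the barrier in electronic energy above the reactant at its lowest located minimum at ωB97M-V/def2-TZVP//B3LYP-D3(BJ)/def2-SVP in the gas phase was 1.8 kcal/mol too low, which counts as a hit.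

From where do you count? Move to the second starting point and you find a barrier in electronic energy above the minimum at the reactant end of the path at ωB97M-V/def2-TZVP//B3LYP-D3(BJ)/def2-SVP in the gas phase that comes to 30.8 kcal/mol.

Next, keep the structures and change the method. With the saddle point and the minima on both sides kept as optimised at B3LYP-D3(BJ)/def2-SVP, the barrier in electronic energy above the reactant at its lowest located minimum in the gas phase comes to 27.7 kcal/mol at B3LYP-D3(BJ)/def2-SVP, 28.2 kcal/mol at B3LYP-D3(BJ)/6-31G(d), 29.5 kcal/mol at PBE0-D3(BJ)/def2-TZVP, 32.8 kcal/mol at ωB97X-D/def2-SVP and 30.8 kcal/mol at ωB97M-V/def2-TZVP. How does each compare with the method that made the geometries? Take the first neighbour: going from B3LYP-D3(BJ)/def2-SVP to B3LYP-D3(BJ)/6-31G(d)//B3LYP-D3(BJ)/def2-SVP, in electronic energy in the gas phase, moves the barrier, counted from the reactant at its lowest located minimum, by 0.5 kcal/mol, which counts as about the same. Then comes the second one, where going from B3LYP-D3(BJ)/def2-SVP to PBE0-D3(BJ)/def2-TZVP//B3LYP-D3(BJ)/def2-SVP, in electronic energy in the gas phase, raises the barrier, counted from the reactant at its lowest located minimum, by 1.8 kcal/mol. For the third, going from B3LYP-D3(BJ)/def2-SVP to ωB97X-D/def2-SVP//B3LYP-D3(BJ)/def2-SVP, in electronic energy in the gas phase, raises the barrier, counted from the reactant at its lowest located minimum, by 5.1 kcal/mol.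

Where does the step lead? The path ends with a reaction energy of 3.7 kcal/mol in electronic energy between the minima at the two ends of the path at ωB97M-V/def2-TZVP//B3LYP-D3(BJ)/def2-SVP in the gas phase. The same pair of minima shows a reaction energy of 1.3 kcal/mol in electronic energy between the minima at the two ends of the path at B3LYP-D3(BJ)/def2-SVP in the gas phase. The two sides have a reaction energy of 1.6 kcal/mol in electronic energy between the separate, relaxed molecules of the two sides at ωB97M-V/def2-TZVP//B3LYP-D3(BJ)/def2-SVP in the gas phase. The blind forecast of 7.0 kcal/mol for the reaction energy in electronic energy between the separate, relaxed molecules of the two sides at ωB97M-V/def2-TZVP//B3LYP-D3(BJ)/def2-SVP in the gas phase was 5.4 kcal/mol too high.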